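Look at the reaction as we have it on the board: `[CH:2]#[N+:8][NH-:9].CN(C)[CH:7]=[CH2:6]>>CN(C)[C@@H:7]1[CH:2]=[N:8][NH:9][CH2:6]1`. What sits on the reacting atoms? In the alkene, C7 carries the dimethylamino group and C6 is a methylene end. In the other partner, C2 carries one hydrogen, N9 carries one hydrogen and the negative formal charge, and the positive formal charge stands on N8.

The step drawn here, read from left to right, is a 1,3-dipolar cycloaddition of a nitrile imine to an alkene.

What does each molecule bring? The nitrile imine `[CH:2]#[N+:8][NH-:9]` brings the triple bond C2-N8, and the alkene `[CH2:6]=[CH:7]N(C)C` brings the double bond C7-C6. And what do you get on the other side? The product `CN(C)[C@@H:7]1[CH:2]=[N:8][NH:9][CH2:6]1` is one uncharged molecule with a ring of five atoms, and C7 is drawn as a stereocentre with one configuration. Which bonds are new? C2-C7 forms and N9-C6 forms, and each of the two joins one former molecule to the other. Which bonds are gone? C7-C6 drops to a single bond, and C2-N8 loses one of its three bonds and stands as a double bond in the ring.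

The class is one in which two molecules become one; the geometries, the harmonic frequencies and the energies all come from one level, B3LYP-D3(BJ)/def2-SVP in the gas phase; both reaction energies are taken between the separate, relaxed molecules of the two sides, the reactant side's energy being taken off the product side's. This step has an electronic reaction energy of -55.1 kcal/mol; with zero-point energy it stands at -49.0 kcal/mol: a correction of +6.1 kcal/mol. Zero-point energy is what vibrations hold even at absolute zero; two molecules end as one, so free motion has turned into further vibrations, and the product side holds more zero-point energy. Class aside, over 22,029 computed steps in which two molecules become one, none larger than 28 non-hydrogen atoms, the median of the corrections is +4.5 kcal/mol and four in five fall between +3.4 kcal/mol and +5.6 kcal/mol; for a step whose class is not counted, that gives: electronic reaction energy plus 4.5 kcal/mol, margin 1.1 kcal/mol. That count is mostly of cycloadditions, though, and a whole class of any kind can lie outside its margin. +5.7 kcal/mol is the median correction of 324 counted steps of this one class; four in five of them lie from +4.5 kcal/mol to +6.3 kcal/mol; the step told here stands inside that range. On a further step of the class the estimate of the reaction energy with zero-point energy is its electronic reaction energy plus 5.7 kcal/mol, give or take 1.2 kcal/mol, that range's farthest reach from its median; the margins told here describe the correction's spread, not the reaction energy's accuracy. Worked on this step, the rule by the count of molecules gives -50.6 kcal/mol; computed: -49.0 kcal/mol; 1.6 kcal/mol apart, outside the count's margin of 1.1 kcal/mol. The class's rule yields -55.1 kcal/mol plus 5.7 kcal/mol, that is -49.4 kcal/mol, and leaves 0.4 kcal/mol to the computed -49.0 kcal/mol: inside the class's margin of 1.2 kcal/mol; the nearer estimate is the class's.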